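On seeing the structures, the forecaster thought of a carboxyl group handed from one carbon to another in a single event. The reactant is `C[C:3](C)([C:8](=O)O)[CH:9]=[C:7]=O`. In it C3 carries two methyl groups, the carboxyl carbon C8 and the ketene arm made of C9 and C7. The product is `C[C:3](C)=[CH:9][C:7](=O)[C:8](=O)O`. Set side by side, the two drawings show what has to change: C8-C7 forms and C3-C8 breaks. C3-C9 rises to a double bond. C9-C7 drops to a single bond. The oxygen on C7 is a ketone oxygen in the product. The four reacting carbons C3, C9, C7 and C8 make up a ring of four atoms at the transition state.

The forecaster reasoned that the ketene carbon C7 would take up an incoming group readily, and it reasoned that this should keep the cost down. It thought that a migrating group with its own carbonyl should move with some ease. Against this, the forecaster argued that cutting a carbon-carbon single bond at a quaternary carbon with no outside help would be costly, and it thought that the two methyl groups would help only a bit. Weighing the two sides, it expected a barrier that heating could overcome. For the geometry, the forecaster pictured the carboxyl carbon bridged between its old and its new partner. Both partial bonds were expected to be long, with the breaking one guessed a shade shorter than the forming one. The forecaster judged that the transition state would be central.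

Now to the calculation, geometry to begin with. The saddle point shows lengths of 2.07 Å for C8-C7 and 2.26 Å for C3-C8 at the transition state. For what follows on bonding, the charges are IAO charges and the bond orders are of Wiberg's kind, in the IAO basis, at B3LYP-D3(BJ)/def2-SVP on the data set's geometries. The migrating carbon is held by a C8-C7 bond order of 0.35 at the transition state and a C3-C8 bond order of 0.29. On the share of change in each: C8-C7 stands at 39% of its change in bond order, and C3-C8 stands at 69% of its change in bond order. The carbon chain beneath the migrating group has a C3-C9 bond order of 1.22 and a C9-C7 bond order of 1.48. The calculation also gives a charge of 0.33 e on C8 and a charge of 0.37 e on C7.

The next question is how high the saddle point stands. A word on convention: energies are given in electronic energy at B3LYP-D3/TZVP in the gas phase, unless something else is named, and a barrier is counted from the reactant as the data set optimised it on its own. Bond orders and charges are ours, at B3LYP-D3(BJ)/def2-SVP on the geometries of the RGD1 data set; the energies are that set's own, at B3LYP-D3/TZVP; the set assigned the saddle point to this reaction with a trained classifier, and it reports no path followed from it at a DFT level. For the forward direction the calculation gives a barrier in electronic energy at B3LYP-D3/TZVP in the gas phase (above the reactant as the data set optimised it on its own) that comes to 69.8 kcal/mol. Between the two sides it gives a reaction energy of -2.6 kcal/mol in electronic energy at B3LYP-D3/TZVP in the gas phase (between the molecules of the two sides, each as the data set optimised it on its own). For the way back it gives a 72.5 kcal/mol reverse barrier in electronic energy at B3LYP-D3/TZVP in the gas phase (above the product as the data set optimised it on its own).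

That leaves the verdicts, item by item. On the forming bond: the blind forecast of 2.05 Å for C8-C7 at the transition state came out 0.02 Å too short, which counts as a hit. On the breaking bond: the forecast of 1.95 Å for C3-C8 came out 0.31 Å too short. On the look of the transition state: the blind forecast that the transition state would be central holds: the saddle point is central. On the height of the barrier: the blind forecast of 38.0 kcal/mol for the barrier in electronic energy at B3LYP-D3/TZVP in the gas phase (above the reactant as the data set optimised it on its own) came out 31.8 kcal/mol too low.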